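`C/[C:4](=[N:9]\C=O)[NH2:6].[CH4:1]`

C4-C1 and N9-H1 have to be made and C1-H1 has to be broken in `C/[C:4](=[N:9]\C=O)[NH2:6].[CH4:1]>>C[C:4]([NH:9]C=O)([NH2:6])[CH3:1]`: how far apart do two kinds of calculation on one set of geometries place the barrier of this step, where does it stand among the steps of its class, and what allowance does that leave for a next step of the class? In this step, as in every member of its class, a carbon-carbon bond forms, a hydrogen-nitrogen bond forms, a carbon-hydrogen bond breaks and a carbon-nitrogen double bond becomes a single bond; the members are steps that start from two molecules, all from a public data set and recomputed here. In the steps of one class the same bonds change and the same ones share an atom; the members have at most 10 non-hydrogen atoms. The reactant that carries the double bond is an amidine. Its carbon C4 bears a methyl group and the amino group of N6, and its nitrogen N9 bears a formyl group. The other reactant is methane, with C1 as its carbon and H1 as one of its four hydrogens. C1-H1 breaks, and the two fragments of methane add to the two ends of the double bond: C1 to C4 and H1 to N9. C4-N9 drops to a single bond. At the saddle point C4, N9, H1 and C1 form a ring of four atoms, and N6 lies outside it. The new bond C4-C1 gives a product in which C4 bears two methyl groups, the amino group and N9, and the new bond N9-H1 leaves N9 bearing the former H1, the formyl group and C4. The geometries come from B3LYP-D3(BJ)/def2-SVP; the barriers, electronic energies in the gas phase, count from the separated molecules. 76.1 kcal/mol at B3LYP/def2-SVP, 71.7 kcal/mol at B3LYP-D3(BJ)/def2-SVP: this step's barrier moves by -4.4 kcal/mol between the two. The 76 steps of its class computed alike show -4.4 kcal/mol in the median for that change, eight of ten between -6.0 kcal/mol and -3.3 kcal/mol: this step lies inside that span. Take the barrier at B3LYP/def2-SVP of a next step computed alike and add the median of its class; the barrier at B3LYP-D3(BJ)/def2-SVP should lie within 1.6 kcal/mol of that: it held in eight of ten or more of these steps. If nothing is added, this step's barrier at B3LYP/def2-SVP is 4.4 kcal/mol off the one at B3LYP-D3(BJ)/def2-SVP; adding the median gives 71.7 kcal/mol and leaves 0.0 kcal/mol: within the allowance. This step is itself among the 76 steps counted.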